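Notes for later, on one cycloaddition-type step with a bromine in it. The first molecule, `Br[C:5]([CH:7]=[CH2:6])=[CH2:1]`, is a diene with two methylene ends, C1 and C6. The bromine sits on C5, right next to C1, and C7 carries one hydrogen and links C5 to C6. The second molecule, `C/[N:2]=[CH:3]/c1ccoc1`, has a carbon-nitrogen double bond with a methyl group on N2, while C3 bears a hydrogen and a furan ring. The whole reaction as drawn is `Br[C:5]([CH:7]=[CH2:6])=[CH2:1].C/[N:2]=[CH:3]/c1ccoc1>>C[N:2]1[CH2:1][C:5](Br)=[CH:7][CH2:6][C@H:3]1c1ccoc1`.

As drawn, from left to right, this step is a hetero-Diels-Alder reaction of a diene with a heterodienophile.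

Reading the drawing: two bonds form, C6-C3 and C1-N2. C5-C1 drops to a single bond, C6-C7 drops to a single bond, C3-N2 drops to a single bond, and C7-C5 rises to a double bond. The product as drawn has a six-membered ring of N2, C1, C5, C7, C6 and C3, with the bromine still on C5 and the furan ring still on C3. At the saddle point the reacting atoms form a ring of six atoms, and the shape is exo.

The saddle point and the minima on both sides were optimised at B3LYP-D3(BJ)/def2-SVP, and every other level in these notes is a single point on those geometries. What does each other level do to the barrier, and in which direction? What happens to the reaction energy from one level to the next?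

The setting, unless another is named: electronic energy, B3LYP-D3(BJ)/def2-SVP, the gas phase, with a barrier measured from the separated molecules.

Start with the basis set alone, keeping the rest of the level's name. Set against B3LYP-D3(BJ)/def2-SVP, B3LYP-D3(BJ)/def2-TZVP//B3LYP-D3(BJ)/def2-SVP raises the barrier, counted from the separated molecules, by 4.3 kcal/mol; both barriers are in electronic energy in the gas phase. Now what about B3LYP/6-31G(d)? Set against B3LYP-D3(BJ)/def2-SVP, B3LYP/6-31G(d)//B3LYP-D3(BJ)/def2-SVP raises the barrier, counted from the separated molecules, by 10.7 kcal/mol; both barriers are in electronic energy in the gas phase. And M06-2X/6-31G(d), on that same basis set? Set against B3LYP-D3(BJ)/def2-SVP, M06-2X/6-31G(d)//B3LYP-D3(BJ)/def2-SVP raises the barrier, counted from the separated molecules, by 3.0 kcal/mol; both barriers are in electronic energy in the gas phase. That leaves PBE0-D3(BJ)/def2-SVP, which uses the basis set of the geometry's level. Set against B3LYP-D3(BJ)/def2-SVP, PBE0-D3(BJ)/def2-SVP//B3LYP-D3(BJ)/def2-SVP lowers the barrier, counted from the separated molecules, by 2.0 kcal/mol; both barriers are in electronic energy in the gas phase.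

Now the barriers themselves, in the same sequence. The starting value is a barrier that comes to 14.2 kcal/mol in electronic energy above the separated molecules at B3LYP-D3(BJ)/def2-SVP in the gas phase. Then comes a barrier that comes to 18.5 kcal/mol in electronic energy above the separated molecules at B3LYP-D3(BJ)/def2-TZVP//B3LYP-D3(BJ)/def2-SVP in the gas phase. Next stands a barrier that comes to 24.9 kcal/mol in electronic energy above the separated molecules at B3LYP/6-31G(d)//B3LYP-D3(BJ)/def2-SVP in the gas phase. After that the calculation has a barrier that comes to 17.2 kcal/mol in electronic energy above the separated molecules at M06-2X/6-31G(d)//B3LYP-D3(BJ)/def2-SVP in the gas phase. The final entry is a barrier that comes to 12.2 kcal/mol in electronic energy above the separated molecules at PBE0-D3(BJ)/def2-SVP//B3LYP-D3(BJ)/def2-SVP in the gas phase.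

Now the reaction energies, same sequence again. The series opens with a -32.2 kcal/mol reaction energy in electronic energy between the separate, relaxed molecules of the two sides at B3LYP-D3(BJ)/def2-SVP in the gas phase. Then comes a -24.2 kcal/mol reaction energy in electronic energy between the separate, relaxed molecules of the two sides at B3LYP-D3(BJ)/def2-TZVP//B3LYP-D3(BJ)/def2-SVP in the gas phase. Next stands a -20.9 kcal/mol reaction energy in electronic energy between the separate, relaxed molecules of the two sides at B3LYP/6-31G(d)//B3LYP-D3(BJ)/def2-SVP in the gas phase. After that the calculation has a -37.6 kcal/mol reaction energy in electronic energy between the separate, relaxed molecules of the two sides at M06-2X/6-31G(d)//B3LYP-D3(BJ)/def2-SVP in the gas phase. Closing the series is a -42.1 kcal/mol reaction energy in electronic energy between the separate, relaxed molecules of the two sides at PBE0-D3(BJ)/def2-SVP//B3LYP-D3(BJ)/def2-SVP in the gas phase. Outside that comparison, ωB97M-V/def2-TZVP, which benchmarks usually find more accurate, gives this step a barrier of 21.6 kcal/mol and a reaction energy of -33.0 kcal/mol on the same geometries.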